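The question is which bonds change in this step, and what the reacting atoms bear once it is over. In `Brc1ccc([C:4]2(c3ccc(Br)cc3)[N:8]=[N:3][CH2:9][S:7]2)cc1>>Brc1ccc([C-:4](c2ccc(Br)cc2)[S+:7]=[CH2:9])cc1.[N:8]#[N:3]`, two bromophenyl groups sit on C4, each with its bromine para to the bond to C4, and C9 is a methylene carbon with two hydrogens.

As drawn, from left to right, this step is a loss of dinitrogen from a 2,5-dihydro-1,3,4-thiadiazole to a reactive thiocarbonyl ylide, which goes on to a thiirane in the Barton-Kellogg olefination.

The reactant holds a five-membered ring of one sulfur, two nitrogen and two carbon atoms, in the sequence C4, N8, N3, C9, S7, closing back to C4. N8 and N3 share the ring's double bond, and every other ring bond is drawn single. C4 has no hydrogen, neither nitrogen carries a substituent, and no atom of the reactant bears a formal charge. Two bonds break: C9-N3 breaks, and N8-C4 breaks. The pair N8 and N3 leaves the ring as dinitrogen, in which N3-N8 is a triple bond. The other product is an open chain in which C9-S7 rises to a double bond, making C9 a terminal methylene carbon. S7 bears a formal positive charge, and C4, now with three neighbours, bears a formal negative charge.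

In this class one molecule passes through the saddle point; its barriers here are measured from the reactant at its lowest located minimum, at B3LYP-D3(BJ)/def2-SVP, gas phase, on that level's own geometries and harmonic frequencies. Vibrations keep half a quantum each even at absolute zero: the zero-point energy; its change on the way to the saddle point goes into the barrier. This step shows 19.4 kcal/mol as electronic barrier and 17.1 kcal/mol with zero-point energy, hence a correction of -2.3 kcal/mol. Counted over 36 of the class's steps, the correction has a median of -2.5 kcal/mol; the middle four fifths reach from -2.8 kcal/mol to -2.3 kcal/mol; the step told here lies at the upper end of that range. Take 2.5 kcal/mol off a further step's electronic barrier to estimate its barrier with zero-point energy; of the class's counted steps at least four in five lay within the margin, 0.3 kcal/mol. Checked on this step itself: 16.9 kcal/mol from the rule, 17.1 kcal/mol from the calculation, a distance of 0.2 kcal/mol, inside the margin.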